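Let's begin with the groups around the reacting atoms in this drawing: `CC(=O)[C:10]1=[CH:2][C@H:7]2[C:1](=O)[O:6][C@@H:8]1[C:11](C(F)(F)F)=[CH:5]2>>O=[C:1]=[O:6].CC(=O)[c:10]1[cH:8][c:11](C(F)(F)F)[cH:5][cH:7][cH:2]1`. The step drawn here, read from left to right, is a retro-Diels-Alder loss of carbon dioxide from the bicyclic adduct of a 2-pyrone and an alkyne.

What sits where? The acetyl group stands on C10 and the trifluoromethyl group on C11, and both of these carbons are bonded to C8, which carries one hydrogen and the ring oxygen O6. C7 carries one hydrogen and the carbonyl carbon C1.

What is the molecule on the left? It is `CC(=O)[C:10]1=[CH:2][C@@H:7]2[CH:5]=[C:11](C(F)(F)F)[C@H:8]1[O:6][C:1]2=O`, a bicyclic lactone. C7 and C8 are its bridgeheads, and three bridges of two atoms each join them: C1 with O6, C2 with C10, and C5 with C11.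

And on the right? Two molecules stand there. One is carbon dioxide, `O=[C:1]=[O:6]`, made up of C1, O6 and the carbonyl oxygen of the lactone. The other is the ketone `CC(=O)[c:10]1[cH:2][cH:7][cH:5][c:11](C(F)(F)F)[cH:8]1`, with a benzene ring of C2, C5, C7, C8, C10 and C11 that holds its acetyl and trifluoromethyl groups meta to each other.

Which bonds are gone? Two break: C7-C1 and C8-O6. Which are new? No new bond joins atoms that were apart on the left. O6-C1 rises to a double bond. C7-C5, C7-C2, C11-C8 and C8-C10 are single bonds on the left and gain double-bond character as bonds of the benzene ring. C5-C11 and C2-C10 are double bonds on the left and ring bonds on the right.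

In this class one molecule becomes two; a single level serves throughout, B3LYP-D3(BJ)/def2-SVP in the gas phase, for geometries and harmonic frequencies too; both reaction energies are taken between the separate, relaxed molecules of the two sides, the reactant side's energy being taken off the product side's; 298.15 K, every species an ideal gas at 1 atm. This step's reaction energy is -46.9 kcal/mol in electronic energy and -60.6 kcal/mol in free energy: a correction of -13.7 kcal/mol. The entropy term alone comes to -12.6 kcal/mol: two molecules move and turn freely where one did, and what was vibration is now free motion; the rest of the correction, -1.1 kcal/mol, is zero-point energy and thermal enthalpy. Over all 8,144 computed steps in which one molecule becomes two, whatever their class, none larger than 24 non-hydrogen atoms, the corrections centre on a median of -15.1 kcal/mol, with four in five between -17.1 kcal/mol and -13.3 kcal/mol; for a step whose class is not counted, that gives: electronic reaction energy less 15.1 kcal/mol, margin 2.0 kcal/mol. The margin is too narrow for some kinds of splitting, though, which take off about 18 kcal/mol. Set apart as this class, 367 counted steps show a median correction of -13.5 kcal/mol, with -14.4 kcal/mol to -12.9 kcal/mol for four in five; the step told here stands inside that range. The reaction energy in free energy of a further step of this class is estimated by its electronic reaction energy less 13.5 kcal/mol, the margin being 0.9 kcal/mol, that range's farthest reach from its median; neither margin says how accurate a reaction energy is at this level: each measures the spread of the correction. The coarser rule, worked on this step, gives -62.0 kcal/mol where the calculation has -60.6 kcal/mol: 1.4 kcal/mol apart, inside the coarser rule's margin of 2.0 kcal/mol. By the class's rule the estimate is -46.9 kcal/mol less 13.5 kcal/mol, or -60.4 kcal/mol: a gap of 0.2 kcal/mol to the computed -60.6 kcal/mol, inside that rule's margin of 0.9 kcal/mol; here the class's rule comes nearer.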